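What has to happen to the bonds in `CC(=O)[CH:8]=[N+:7]=[N-:5].COC[C:4]#[N:2]>>COC[C:4]1=[N:2][N:5]=[N:7][C@@H:8]1C(C)=O`, and what barrier stands in the way?

Two bonds have to be made, C8-C4 and N5-N2. C8-N7 drops to a single bond, and C4-N2 goes from a triple bond to a double bond. No bond breaks outright.

As drawn, from left to right, this step is a 1,3-dipolar cycloaddition of a diazo compound to a nitrile.

Take the two molecules one at a time. The diazo compound is `CC(=O)[CH:8]=[N+:7]=[N-:5]`. Its reacting part is a chain of three atoms, C8, N7 and N5, with a double bond from C8 to N7 and another from N7 to the terminal N5. N7 carries the formal positive charge and N5 the formal negative charge. C8 bears one hydrogen and an acetyl group, attached through the carbonyl carbon.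

The nitrile is `COC[C:4]#[N:2]`. C4 and N2 are joined by the triple bond, and N2 is the terminal atom. On its other side C4 carries a methoxymethyl group: a methylene carbon, then an ether oxygen, then a methyl group.

Now line up the ends. The chain of the diazo compound has C8 and N5 as its ends, and the nitrile offers C4 and N2. C8 pairs with C4, and N5 pairs with N2. At the transition state C8, N7, N5, N2 and C4 make up a ring of five atoms, and the acetyl carbonyl group is s-trans to the reacting C8-N7 double bond.

What is new in the product, `COC[C:4]1=[N:2][N:5]=[N:7][C@@H:8]1C(C)=O`, is a ring of five atoms, closed by the new bonds C8-C4 and N5-N2. C8 now bears N7, C4, its hydrogen and the acetyl group, and it is a stereocentre as drawn. C4 keeps the methoxymethyl group, and the formal charges are gone.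

In this class two molecules meet at the saddle point; level, geometries and harmonic frequencies: B3LYP-D3(BJ)/def2-SVP; ideal gases, 298.15 K, 1 atm each; barriers count from the separated molecules. The Gibbs free energy of activation is the electronic barrier plus the changes in zero-point energy and thermal enthalpy, plus the entropy term, which is minus the temperature times the change in entropy. This reaction's barrier: 19.1 kcal/mol in electronic energy, 32.9 kcal/mol in free energy; the correction is +13.8 kcal/mol. By itself the entropy term is +13.2 kcal/mol: two molecules that moved freely are one unit at the saddle point, and that motion is now vibration. 47 reactions of the class are counted: their median correction is +13.9 kcal/mol, and four of five run from +12.7 kcal/mol to +14.6 kcal/mol; here it lies inside that range. What to try on a further reaction of the class: add 13.9 kcal/mol, allow a margin of 1.2 kcal/mol; at least four cases in five stayed inside that. For this reaction the sum is 33.0 kcal/mol, the computed barrier 32.9 kcal/mol: a gap of 0.1 kcal/mol, inside the margin.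

How often such an estimate holds was counted on some computed cases of the class; for further cases it may hold less often.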